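The hydrogen member is `[CH:6]#[N+:4][S-:9].CC[C:3](C1CC1)=[O:7]>>CC[C@:3]1(C2CC2)[S:9][N:4]=[CH:6][O:7]1`, and the difluoromethyl member is `FC(F)[C:6]#[N+:4][S-:9].CC[C:3](C1CC1)=[O:7]>>CC[C@:3]1(C2CC2)[S:9][N:4]=[C:6](C(F)F)[O:7]1`. One class holds both reactions shown: taken from left to right as drawn, either one is a 1,3-dipolar cycloaddition of a nitrile sulfide to a carbonyl group.

Both reactions have the same ketone on the left-hand side: its carbonyl carbon C3 carries an ethyl group and a cyclopropyl group and is double-bonded to O7. Its partner on that side is a nitrile sulfide, in which C6 is triple-bonded to N4; N4 bears the formal positive charge, and S9, bonded to N4, bears the formal negative charge. The right-hand side of each reaction is one molecule with a five-membered ring. That ring runs from C3 through S9, N4, C6 and O7 back to C3, and it carries no formal charges. Two bonds are new on the right-hand side of both members: C6-O7 and S9-C3. C6-N4, a triple bond on the left-hand side, is a double bond on the right-hand side, and O7-C3 drops to a single bond. The one group that is changed stands on C6: the hydrogen member has a hydrogen atom there, the difluoromethyl member a difluoromethyl group. On both sides of each reaction that group is bonded directly to C6, an atom whose bonds change, and in the ring C6 lies between N4 and O7.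

Right-hand side less left-hand side, taken between the separate, relaxed molecules of the two sides: that is either member's reaction energy; the structures of reactants and products were optimised once, at B3LYP-D3(BJ)/def2-SVP, and both levels use them; two reaction energies within 1.0 kcal/mol of each other are too close to call; otherwise the more negative one is named as the lower; what is compared throughout is the electronic reaction energy in the gas phase. At M06-2X/def2-TZVP the hydrogen member shows a reaction energy of -33.4 kcal/mol, the difluoromethyl member one of -38.0 kcal/mol; the two differ by 4.6 kcal/mol, with the difluoromethyl member the lower. Taken at ωB97M-V/def2-TZVP, the reaction energy is -37.3 kcal/mol in the hydrogen member's case and -42.6 kcal/mol in the difluoromethyl member's: a difference of 5.3 kcal/mol, and the difluoromethyl member lies lower. Run the difluoromethyl member's reaction forwards and the hydrogen member's backwards, on paper: the energy of that exchange is the difluoromethyl member's reaction energy less the hydrogen member's. The shifts from M06-2X/def2-TZVP to ωB97M-V/def2-TZVP are -3.9 kcal/mol (the hydrogen member) and -4.6 kcal/mol (the difluoromethyl member); the difference between the two changes by 0.7 kcal/mol, from -4.6 kcal/mol to -5.3 kcal/mol. In this class, where 38 pairs of 36 reactions are counted, a pair's difference changes by a median of 0.7 kcal/mol, against 4.0 kcal/mol for a reaction energy alone, both as sizes; in eight pairs out of ten the change is 1.0 kcal/mol or less; 34 pairs can be ranked at M06-2X/def2-TZVP, and at ωB97M-V/def2-TZVP the ranking is unchanged in 30, reversed in none and lost, as too close, in 4; this pair is one of the pairs counted for the class. For a pair of the class that was not counted, carry the difference at M06-2X/def2-TZVP over unchanged; eight times out of ten the difference at ωB97M-V/def2-TZVP lies within 1.0 kcal/mol of that; the lower member stays the lower in 30 of 34 pairs that can be ranked; one reaction energy alone shifts by 4.0 kcal/mol in the median, at least double the 0.7 kcal/mol of a difference; whether either level is right in itself, these counts do not say. Carried over unchanged, this pair's difference would be off by 0.7 kcal/mol, within the 1.0 kcal/mol allowed; the ranking is the same both times: the difluoromethyl member lies lower at M06-2X/def2-TZVP and at ωB97M-V/def2-TZVP.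

How often such an estimate holds was counted on some computed cases of the class; for further cases it may hold less often.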